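Notes to self on `O=[N+]([O-])c1ccc([S-:6])cc1.C[CH:8](C)[Br:2]>>C[CH:8](C)[S:6]c1ccc([N+](=O)[O-])cc1.[Br-:2]`.

The forecaster's first thought: S6 should come in at C8 from the side opposite Br2, and C8 should invert as bromide leaves.

The step drawn here, read from left to right, is a bimolecular nucleophilic substitution of an alkyl halide by an anion. Partner A is `O=[N+]([O-])c1ccc([S-:6])cc1`, which bears S6, and partner B is `C[CH:8](C)[Br:2]`, which bears Br2 and C8. Reading the drawing: S6 carries the formal negative charge and sits on a six-membered ring, with a nitro group para to it. C8 holds two methyl groups, one hydrogen and Br2. Two bonds are in play: S6-C8 forms and C8-Br2 breaks.

The forecaster reasoned that a large, polarizable sulfur should be a soft and effective nucleophile toward a carbon-bromine bond. It reasoned too that the para nitro group would pull electron density out of the ring and would spread the charge on S6, leaving the sulfur less nucleophilic than on an unsubstituted aryl thiolate. The two methyl groups on C8 should get in the way of the backside approach and should raise the barrier against that of a primary bromide, while bromide should be a good leaving group that helps keep it in check. From these the forecaster inferred a figure for the free-energy barrier. At the transition state the carbon-bromine bond should be stretched from its normal length. The forming S6-C8 distance should stay long, given the size of sulfur and its soft, distant approach. The forecaster reasoned that an exergonic step with soft sulfur and a secondary centre would still demand substantial bond reorganisation, and that the transition state would be central, midway between reactants and products.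

Now the calculation. Unless the sentence names something else, read every energy as free energy (low modes after Grimme, 1 M) at ωB97X-D/def2-TZVP on geometries from B3LYP-D3(BJ)/ma-def2-SVP (with p functions on hydrogen) in a conductor-like polarizable continuum model of acetonitrile and every barrier as measured from the separated molecules; the geometries were optimised in that medium too.

What do the frontier orbitals of the two partners look like? Partner A shows the HOMO of partner A at -5.4 eV at B3LYP-D3(BJ)/ma-def2-SVP (with p functions on hydrogen), and partner B shows the LUMO of partner B at -0.6 eV at B3LYP-D3(BJ)/ma-def2-SVP (with p functions on hydrogen). The reverse pairing has the HOMO of partner B at -7.7 eV at B3LYP-D3(BJ)/ma-def2-SVP (with p functions on hydrogen) and the LUMO of partner A at -2.7 eV at B3LYP-D3(BJ)/ma-def2-SVP (with p functions on hydrogen). The gap from the HOMO of partner B to the LUMO of partner A at B3LYP-D3(BJ)/ma-def2-SVP (with p functions on hydrogen), 5.1 eV, is larger than the gap from the HOMO of partner A to the LUMO of partner B at B3LYP-D3(BJ)/ma-def2-SVP (with p functions on hydrogen), 4.8 eV.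

Next, the climb itself, and where its cost sits. For the split into distortion and interaction, the 0.2 kcal/mol of electronic energy to distort partner A, the 18.8 kcal/mol of electronic energy to distort partner B and the electronic interaction energy of -9.2 kcal/mol between them add up to the barrier of 9.8 kcal/mol in electronic energy above the separated molecules at B3LYP-D3(BJ)/ma-def2-SVP (with p functions on hydrogen) in a conductor-like polarizable continuum model of acetonitrile.

How high is the barrier once free energy and the larger basis come in? The calculation arrives at a barrier that comes to 24.9 kcal/mol above the separated molecules, in free energy (low modes after Grimme, 1 M) at ωB97X-D/def2-TZVP//B3LYP-D3(BJ)/ma-def2-SVP (with p functions on hydrogen) in a conductor-like polarizable continuum model of acetonitrile. The blind forecast of 20.0 kcal/mol for the barrier in free energy (low modes after Grimme, 1 M) above the separated molecules at ωB97X-D/def2-TZVP//B3LYP-D3(BJ)/ma-def2-SVP (with p functions on hydrogen) in a conductor-like polarizable continuum model of acetonitrile came out 4.9 kcal/mol too low.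

The step as a whole comes to a -19.4 kcal/mol reaction energy between the separate, relaxed molecules of the two sides, in free energy (low modes after Grimme, 1 M) at ωB97X-D/def2-TZVP//B3LYP-D3(BJ)/ma-def2-SVP (with p functions on hydrogen) in a conductor-like polarizable continuum model of acetonitrile.

On to the geometry, starting with the breaking bond. The path opens with C8-Br2 measuring 2.03 Å at the reactant end of the path and reaches C8-Br2 measuring 2.67 Å at the transition state. The forecast of 2.45 Å for C8-Br2 came out 0.22 Å too short.

For the forming bond, the path ends with S6-C8 measuring 1.85 Å at the product end of the path, a length to set beside S6-C8 measuring 2.77 Å at the transition state. The forecast of 2.55 Å for S6-C8 came out 0.22 Å too short.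

Lengths alone leave open how far each bond has come, so bond orders are next. By bond order is meant the Wiberg bond order in the IAO basis, at B3LYP-D3(BJ)/ma-def2-SVP (with p functions on hydrogen). The optimised structure carries a bond order of 0.26 for S6-C8 at the transition state and a bond order of 0.36 for C8-Br2. S6-C8 has made 27% of its change in bond order, and C8-Br2 has made 61% of its change in bond order. C8-Br2 is further along than S6-C8 at the transition state. The two forming and breaking bonds have made 44% of their change in bond order on average at the transition state, with a synchronicity of 0.61 at the transition state. The path runs in one stage.

Last item, the position of the saddle point along the path: the blind forecast that the transition state would be central holds: the transition state is central.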